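`CC(=O)[N-:4]/[N+:8](C)=[N:5]/C.CS[C:2]#[C:7]C`

The bonds to be made are N5-C7 and N4-C2; as drawn, nothing breaks outright. In the same step N5-N8 drops to a single bond, and C7-C2, a triple bond in one reactant, ends as the double bond of the product. The whole change is written `CC(=O)[N-:4]/[N+:8](C)=[N:5]/C.CS[C:2]#[C:7]C>>CS[C:2]1=[C:7](C)[N:5](C)[N:8](C)[N:4]1C(C)=O`.

One reactant, `CC(=O)[N-:4]/[N+:8](C)=[N:5]/C`, is an open chain of three nitrogens, running N4, N8, N5. N4 is the end that carries the formal negative charge, and it bears an acetyl group, attached through the carbonyl carbon. N8, the middle atom, carries the formal positive charge and a methyl group. N5, at the other end of the chain, is joined to N8 by the drawn double bond and bears a methyl group of its own.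

The partner, `CS[C:2]#[C:7]C`, has its triple bond between C2 and C7. C2 bears a methylthio group, attached through sulfur, and C7 bears a methyl group. Each carbon of the triple bond thus carries one substituent.

The product, `CS[C:2]1=[C:7](C)[N:5](C)[N:8](C)[N:4]1C(C)=O`, is a single five-membered ring of three nitrogens and two carbons. Going round this ring, the atoms run C2, C7, N5, N8, N4 and back to C2. Each group stays on the atom that carried it in the reactants: the methylthio group on C2, a methyl group on C7, one methyl group each on N5 and N8, and the acetyl group on N4, each outside the ring. The ring's one double bond joins the carbon bearing sulfur to the carbon bearing methyl. The drawn product has no formal charges, and its three ring nitrogens are all singly bonded.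

A card of this reaction's class is counted over 36 reactions that we have computed ourselves, each with a path that joins its two ends; each is, as drawn, a 1,3-dipolar cycloaddition of an azimine to an alkyne; all of them pair an azimine with an internal alkyne or ethyne; the same holds of this reaction, which is not one of them. A barrier counts from the separated molecules; all energies are electronic, at ωB97M-V/def2-TZVP//B3LYP-D3(BJ)/def2-SVP in the gas phase. The card's median barrier, 13.7 kcal/mol, serves as the estimate for this reaction; eight of ten of the card's barriers lie between 8.0 kcal/mol and 21.5 kcal/mol. The card's test on itself: each member is left out in turn and given the median of the others; the mean absolute error is 3.5 kcal/mol, and 53% of the estimates lie within two kcal/mol. Computed for this reaction itself, the barrier is 16.5 kcal/mol. This barrier lies inside the span in which eight of ten of the card's barriers lie. At 2.8 kcal/mol too low, the estimate's miss is smaller than the card's mean error of 3.5 kcal/mol. At the saddle point, for N5-C7 the card's middle eight tenths run from 2.08 Å to 2.20 Å; the median of all, 2.16 Å, is the estimate; the calculated length, 2.08 Å, lies 0.08 Å from it; for N4-C2 the card's middle eight tenths run from 2.12 Å to 2.22 Å; the median of all, 2.19 Å, is the estimate; the calculated length, 2.24 Å, lies 0.05 Å from it. The estimate has the two forming bonds equally long to within 0.03 Å; in the calculation N4-C2 is the longer. As judged by how far its bonds have changed, the saddle point is early.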